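`CS[c:4]1o[cH:7][cH:1][cH:2]1.N#C[C:3]#[C:8]C#N`

The bonds to be made are C4-C3 and C7-C8, and no bond breaks outright, in the reaction `CS[c:4]1o[cH:7][cH:1][cH:2]1.N#C[C:3]#[C:8]C#N>>CS[C@@:4]12O[C@@H:7]([CH:1]=[CH:2]1)[C:8](C#N)=[C:3]2C#N`. The step drawn here, read from left to right, is a Diels-Alder reaction with an alkyne as the dienophile. The diene is `CS[c:4]1[cH:2][cH:1][cH:7]o1`, a furan: a five-membered ring of one oxygen atom and the four carbons C4, C2, C1 and C7, with the double bonds drawn at C4-C2 and C1-C7 and a single bond at C2-C1. The ring oxygen carries no label and links C4 to C7. C4 bears a methylsulfanyl group, attached through its sulfur atom, whereas C7, C1 and C2 each bear one hydrogen. The two reacting ends of the diene therefore differ as drawn: C4 has a sulfur substituent, and C7 has a hydrogen. The dienophile is `N#C[C:3]#[C:8]C#N`, dicyanoacetylene, in which the triple bond C3-C8 joins two carbons that each bear one cyano group. C3 bonds to C4, and C8 bonds to C7. Within the diene, C4-C2 drops to a single bond, C1-C7 drops to a single bond, and C2-C1 rises to a double bond. In the dienophile, C3-C8 drops to a double bond. At the saddle point, the reacting atoms C4, C2, C1, C7, C8 and C3 form a ring of six atoms. The product, `CS[C@:4]12[CH:2]=[CH:1][C@H:7](O1)[C:8](C#N)=[C:3]2C#N`, contains a new six-membered carbon ring, bridged across C4 and C7 by the oxygen atom. C4 now bears the methylsulfanyl group, the oxygen, C2 and C3, with no hydrogen, and C7 bears its hydrogen, the oxygen, C1 and C8. Barriers from the separated molecules, in electronic energy, in the gas phase, on geometries optimised at B3LYP-D3(BJ)/def2-SVP. Between M06-2X/def2-TZVP and ωB97M-V/def2-TZVP this step's barrier moves by -0.4 kcal/mol: from 14.2 kcal/mol to 13.8 kcal/mol. In its class, 78 steps computed alike, the same change comes to +0.1 kcal/mol in the median and to between -0.5 kcal/mol and +0.7 kcal/mol in eight of ten: this step lies inside that span. The class's median move, +0.1 kcal/mol, is small: what counts on a next step of this class computed alike is the allowance: the barrier at M06-2X/def2-TZVP with the median added came within 0.6 kcal/mol of the barrier at ωB97M-V/def2-TZVP in eight of ten or more of these steps. On this step itself 14.2 kcal/mol with the median added gives 14.3 kcal/mol, 0.5 kcal/mol from the 13.8 kcal/mol at ωB97M-V/def2-TZVP: within that allowance; taken as it is, the barrier at M06-2X/def2-TZVP misses that at ωB97M-V/def2-TZVP by 0.4 kcal/mol; this step is itself among the 78 steps counted.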